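Bonds to be made and broken in `COC(=O)[C:5]1=[C:8](OC(C)=O)[C@H:6]2O[C@@H:9]1[CH:2]=[CH:7]2>>COC(=O)[C:5]#[C:8]OC(C)=O.o1[cH:6][cH:7][cH:2][cH:9]1`: C6-C8 and C9-C5 break, and no pair of atoms that stood apart on the left gets a new bond on the right. As drawn, from left to right, this step is a retro-Diels-Alder loss of an alkyne from a 7-oxanorbornadiene to a furan.

The left side is one molecule, a bicycle: a six-membered all-carbon ring with a single oxygen atom bridging two of its carbons. Those two bridgeheads are C6 and C9, and each carries one hydrogen. The carbon ring runs C5, C8, C6, C7, C2, C9, and its double bonds are C5-C8 and C7-C2. C5 bears the methyl ester, attached through its carbonyl carbon. C8 bears the acetoxy group, attached through its oxygen. C2 and C7 carry one hydrogen each. Each bond that breaks ties a bridgehead to a substituted alkene carbon: C6-C8 reaches the carbon with the acetoxy group, and C9-C5 reaches the carbon with the ester.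

The right side is two molecules. One is the alkyne, a chain with the ester on C5 and the acetoxy group on C8, a different group at each end. The other is furan, a five-membered ring with one oxygen. In furan the oxygen is bonded to C6 and C9, and the carbon chain between them runs C6, C7, C2, C9. C5-C8 rises to a triple bond. C6-C7 rises to a double bond, and so does C2-C9. C7-C2 drops to a single bond.

The two levels differ in how the energy is computed, not in the structures: the geometries are those of B3LYP-D3(BJ)/def2-SVP; the comparison is of electronic energies in the gas phase; by reaction energy is meant the difference between the separate, relaxed molecules of the two sides. At M06-2X/def2-TZVP this step's reaction energy is 24.8 kcal/mol; at ωB97M-V/def2-TZVP it is 30.2 kcal/mol, a shift of +5.4 kcal/mol. In this class, with 242 steps counted, the same change of level shifts the reaction energy by +4.5 kcal/mol in the median, by +3.7 kcal/mol to +5.5 kcal/mol in eight of ten; among those counted, this step lies inside that span. For a further step in this class, its reaction energy at M06-2X/def2-TZVP plus 4.5 kcal/mol stands for the one at ωB97M-V/def2-TZVP; 1.0 kcal/mol is the margin (how far that span reaches from its median); the margin tells how well the one level can stand in for the other in this class, not how accurate either is. For this step the rule yields 24.8 kcal/mol plus 4.5 kcal/mol, that is 29.3 kcal/mol; the calculation at ωB97M-V/def2-TZVP has 30.2 kcal/mol; the difference, 0.9 kcal/mol, is inside the margin.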